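`[Pd:6]([C@H:2](C(OC)=O)[CH2:5]c1ccccc1-c1nc(N)nc(n1)SC)(<-[C:3]1N(c2c(cccc2C(C)C)C(C)C)C=CN1c1c(cccc1C(C)C)C(C)C)[Cl:1]`

A: Next to the metal sit C2, which bears a methyl ester, and C5, which bears a benzene ring with a triazine on the neighbouring ring carbon. That triazine also carries an amino group and a methylthio group, and C2 keeps its ester through the step. Here is the step: `[Pd:6]([C@H:2](C(OC)=O)[CH2:5]c1ccccc1-c1nc(N)nc(n1)SC)(<-[C:3]1N(c2c(cccc2C(C)C)C(C)C)C=CN1c1c(cccc1C(C)C)C(C)C)[Cl:1]>>[PdH:6]<-1([Cl:1])(<-[C:3]2N(C=CN2c2c(C(C)C)cccc2C(C)C)c2c(cccc2C(C)C)C(C)C)<-[CH:5](=[CH:2]1C(=O)OC)c1c(-c2nc(SC)nc(N)n2)cccc1`

B: In kind, the step is a beta-hydride elimination at palladium. An arrow marks a ligand atom that lends electrons to the metal, and neighbouring carbons with arrows are held side-on as one unit. A neural network potential named OrbMol v2 gave the energies and geometries.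

A: What holds the metal at the start?

B: At the start Pd6 holds a bis(diisopropylphenyl) imidazolylidene carbene and chloride. At the start H5 and C5 are held by Pd6 in an agostic contact, which the drawing does not show.

A: Which bonds change, and where do the groups end up?

B: As drawn, Pd6-H5 forms, and C5-H5 breaks; C5 joins Pd6 as part of the bound alkene. The bound alkene ends with its two groups on opposite sides of the double bond. At the start C2 stands across Pd6 from C3, at the end the former H5 from Cl1; forms with the ligands rearranged were not examined.

A: The forecaster had the structures, the kind of step and a remark on the starting form, and no number. Tell its reasoning.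

B: The forecaster judged the starting form already primed, with the hydrogen leaning on the metal at the site opposite chloride. It pictured H5 sliding from C5 onto the metal within a compact ring of atoms, and as no ligand had to leave, it expected a small barrier. It thought the ester on C2 gave the palladium-carbon bond enolate-like stabilisation and weakened the donation from the electron-poor alkyl, which raised the barrier slightly. Against this it weighed the benzylic C5-H5 bond, which was weaker and favoured the aryl-conjugated alkene, though the aryl ring, twisted by its triazine neighbour, limited that gain. It saw the carbene staying put opposite C2 and crowding the site, which mostly favoured a compact planar geometry. It placed the alkene opposite the carbene in the product and reasoned that a strong palladium-carbon sigma bond and a carbon-hydrogen bond were traded for a hydride and a pi bond, which made the step mildly uphill even with an electron-poor alkene accepting back-donation well. From an uphill step it concluded that the saddle lay late, with the palladium-hydrogen distance almost that of a finished hydride and C5-H5 well stretched.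

A: What did the calculation find for the barrier?

B: OrbMol v2 was fitted to ωB97M-V/def2-TZVPD, and a small network trained at this level on similar steps corrected its electronic energies. Zero-point energy is left out of the electronic energies, while a hydrogen moves in this step. The measure is gas-phase electronic energy, from the starting minimum, unless said otherwise. The computation shows a barrier that comes to 3.0 kcal/mol in electronic energy and a barrier of 1.6 kcal/mol in free energy (298 K, one atmosphere, low modes treated after Grimme). The barrier comes from a single initial conformer. The forecast of 6.5 kcal/mol for the barrier in electronic energy came out 3.5 kcal/mol too high. The correction enters the electronic energy only, and the thermal terms are the potential's own.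

A: And where does the step end?

B: Counted from the start, the final form is 1.4 kcal/mol lower in electronic energy. In free energy at 298 K the end lies at -0.7 kcal/mol against the start. For end minus start in electronic energy the guess stood at 4.0 kcal/mol, 5.4 kcal/mol too high. One barrier of the step, forward or back, lies near the method's error.

A: What does the forming bond do?

B: Pd6-H5 is 1.54 Å at the top of the barrier and 1.53 Å in the final form. On Pd6-H5 at the transition state the forecaster gave 1.62 Å, which is 0.08 Å too long.

A: And the breaking bond?

B: In the starting form C5-H5 is 1.23 Å, at the top of the barrier 1.69 Å. The guess for C5-H5 at the saddle, 1.50 Å, proved 0.19 Å too short.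

A: Cl1, C3 and C2 stay on Pd6 in both drawings. What do the contacts at the metal do?

B: Pd6-C5 is 2.26 Å in the starting form and 2.23 Å at the top of the barrier. Pd6-C2 is 2.04 Å in the starting form, 2.15 Å at the top of the barrier and 2.25 Å in the final form. C2-C5 runs from 1.48 Å in the starting form to 1.41 Å at the top of the barrier and to 1.37 Å in the final form. In the starting form Pd6-Cl1 is 2.31 Å, at the top of the barrier 2.36 Å, in the final form 2.41 Å. At the top of the barrier Pd6-C3 reads 2.05 Å; it is 2.09 Å in the starting form and 1.99 Å in the final form.

A: What lies outside this calculation?

B: The remaining steps of the cycle were not calculated.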